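`Clc1cccc([N:6]=[N+:1]=[N-:3])c1.C[C:2]1=[CH:8]C1`

The ring of five atoms in which the bonds change is made up of N6, N1 and N3 of an aryl azide and of C2 and C8 of a small cyclic alkene. The azide is `[N-:3]=[N+:1]=[N:6]c1cccc(Cl)c1`. Its nitrogen chain runs from N6, which carries the aromatic ring, through N1, with a formal positive charge, to the terminal N3, with a formal negative charge. The aromatic ring bears a chlorine atom meta to the azide group. The alkene is `C[C:2]1=[CH:8]C1`, a cyclopropene with a methyl group on one of its alkene carbons. Its ring has three carbon atoms. C2 carries the methyl group, C8 carries a hydrogen atom, and a methylene carbon links the two.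

The reaction, with its labels, is `Clc1cccc([N:6]=[N+:1]=[N-:3])c1.C[C:2]1=[CH:8]C1>>C[C@@:2]12C[C@@H:8]1[N:6](c1cccc(Cl)c1)[N:1]=[N:3]2`. Two bonds form: N6-C8 forms between the aryl-bearing nitrogen and the hydrogen-bearing alkene carbon, and N3-C2 forms between the terminal nitrogen and the methyl-bearing carbon. In the same step, as drawn, N6-N1 drops to a single bond and C8-C2 drops to a single bond.

The product is `C[C@@:2]12C[C@@H:8]1[N:6](c1cccc(Cl)c1)[N:1]=[N:3]2`: a five-membered ring of three adjacent nitrogen atoms and two carbon atoms, fused along one edge to a three-membered carbon ring. It carries no formal charges. The two former alkene carbons are the fusion atoms, and the methylene carbon bridges them. The methyl group ends up on C2, at one fusion atom, and the hydrogen atom on C8, at the other. The chlorophenyl group ends up on N6, now a ring nitrogen, with its chlorine atom still meta. A double bond joins N1 and N3, and neither of these two atoms bears a substituent. The product is drawn with a defined configuration at C2 and C8.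

52 reactions that we have computed ourselves make up a card of this reaction's class: each, as drawn, a 1,3-dipolar cycloaddition of an azide to an alkene, each with a path that joins its two ends; all of them pair an azide with a cyclopropene. The level is ωB97M-V/def2-TZVP//B3LYP-D3(BJ)/def2-SVP in the gas phase, the energies are electronic, and a barrier counts from the separated molecules. From 13.7 kcal/mol to 15.8 kcal/mol run the middle eight tenths of the card's barriers; the median of all is 14.8 kcal/mol. As an estimate for a member left out, the median of the others has a mean absolute error of 0.9 kcal/mol; for 90% of the members it lies within two kcal/mol. For this reaction the estimate, the median of the other members, is 14.7 kcal/mol. Computed for this reaction itself, the barrier is 15.7 kcal/mol. That lies at the upper edge of the span of the card's middle eight tenths. The estimate came out 1.0 kcal/mol too low, a miss about as large as the card's mean error of 0.9 kcal/mol. At the saddle point, N6-C8: between 2.21 Å and 2.31 Å in eight of ten of the card's reactions, 2.25 Å by the card's estimate, 2.27 Å in the calculation; N3-C2: between 2.19 Å and 2.26 Å in eight of ten of the card's reactions, 2.23 Å by the card's estimate, 2.23 Å in the calculation. Judged by how far the bond changes have come, the transition state is early.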